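On seeing `CC=O` and `C=CC(N)=O` beside the product `C=C[C@H](C)OC(N)=O`, the forecaster thought of an insertion of the aldehyde's double bond into a single bond of the amide. The labelled reaction is `C[CH:6]=[O:4].C=[CH:7][C:3](N)=O>>C=[CH:7][C@H:6](C)[O:4][C:3](N)=O`. Read off the drawn structures, C6-C7 forms, O4-C3 forms and C3-C7 breaks, while C6-O4 drops to a single bond. The reacting atoms C3, C7, C6 and O4 make up a ring of four atoms at the transition state.

The forecaster reasoned that an exchange of this kind in so small a ring would have an unfavourable orbital arrangement. It reasoned further that the bond to be broken joins two unsaturated carbons and should be strong. Some relief was expected from the carbonyl carbon C3, which the forecaster pictured as able to accept a lone pair of O4. Further relief was expected from the vinyl carbon C7, which might bridge C3 and C6 with its pi system. Against this the forecaster argued that the amino group would make C3 a poorer acceptor, and it judged the neutral aldehyde oxygen to be a weak nucleophile. On balance the barrier was expected to be very high.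

For the geometry, the forecaster assumed that O4 would have to bind to C3 ahead of the vinyl transfer, so that O4-C3 should be fairly short at the saddle point. The vinyl transfer was then expected to be the main motion there, and C6-C7 should still be long. The forecaster pictured one forming bond as nearly complete and the other as about half formed. With a product thought to be only somewhat below the reactants in energy, the forecaster judged that the transition state would be central.

Bond orders (Wiberg, IAO basis) and IAO charges are ours, at B3LYP-D3(BJ)/def2-SVP on the geometries of the RGD1 data set. The saddle point and the energies are that set's own: electronic energies at B3LYP-D3/TZVP in the gas phase, each side as the set optimised it, each molecule on its own. The set assigned the saddle point to this reaction with a trained classifier, and it reports no path followed from it at a DFT level.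

The geometry of the four-membered ring comes before the energies. The optimised saddle point has a C6-C7 distance of 1.75 Å at the transition state. For this carbon-carbon contact, the forecast of 2.05 Å for C6-C7 was 0.30 Å too long. The other new bond of the ring appears with an O4-C3 distance of 1.85 Å. The forecast of 1.60 Å for O4-C3 was 0.25 Å too short. The breaking bond completes the ring, with a C3-C7 distance of 1.78 Å.

Bond orders describe the same picture in another currency. Among the two forming bonds, the bond order of O4-C3 at the transition state, 0.40, is smaller than that of C6-C7, 0.63. The bond that breaks is found as C3-C7 with a bond order of 0.57 at the transition state, and the former carbonyl bond of the aldehyde as C6-O4 with a bond order of 1.17. Expressed as shares of each bond's change between reactant and product: C6-C7 stands at 62% of its change in bond order, and O4-C3 stands at 38% of its change in bond order. The guess that O4-C3 would form ahead of C6-C7 does not hold, and O4-C3 is less complete than the forecaster pictured. For the bond to the amide carbon, C3-C7 stands at 43% of its change in bond order. The spread among these shares is summarised by a synchronicity of 0.85 at the transition state. On average the three forming and breaking bonds stand at 48% of their change in bond order at the transition state. As to where the saddle point stands between the two sides, the blind forecast that the transition state would be central holds: the saddle point is central.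

The energies remain. The balance between the two sides is a reaction energy that comes to -16.7 kcal/mol. For the back reaction the data set implies a reverse barrier of 89.9 kcal/mol above the product. In the forward direction the calculation gives a 73.2 kcal/mol barrier above the separate reactants. Set against that figure, the blind forecast of 80.0 kcal/mol for the barrier was 6.8 kcal/mol too high.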